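The forecaster looked first at the drawn step, `COc1cccc([C:2]2=[C:3](C)[CH2:7]S[CH2:9]2)c1>>COc1cccc(-[c:2]2[c:3](C)[cH:7]s[cH:9]2)c1.[H][H]`. As drawn, from left to right, this step is a loss of dihydrogen from a five-membered ring (a 1,4-elimination across the ring). The ring holds four carbons and one sulfur, and C7 and C9 flank the sulfur. H7 sits on C7 and H9 on C9, while C2 carries the methoxyphenyl group and C3 a methyl group. C2 and C3 share the ring's double bond. H7-C7 and C9-H9 break, and H7-H9 forms.

The forecaster pictured these three changes in one motion, and it thought the step thermally allowed. It reasoned that the electrons would move around a closed cycle. The forecaster expected the cost to lie in H7-C7 and C9-H9, which would have to be largely broken before H7-H9 and the emerging ring paid anything back. The forecaster judged the groups on C2 and C3 remote from the breaking bonds, and it expected only a slight lowering from the methoxyphenyl group. The sulfur lone pairs should stay out of the reorganisation. The forecaster expected scant relief from entropy, and it reasoned that the departing hydrogen would not yet be free at the saddle point. On the geometry, the forecaster pictured C9-H9 stretched well past its starting length. H7-H9 should have contracted by then, yet it should remain noticeably longer than in free dihydrogen. The forecaster concluded that the saddle point would be central, balanced between reactant and product.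

The calculation locates a saddle point with a single imaginary frequency of 1519i cm-1. The optimised reactant has an H7-C7 distance of 1.10 Å at the reactant end of the path and a C9-H9 distance of 1.10 Å. The optimised saddle point shows a C9-H9 distance of 1.54 Å at the transition state; the forecast of 1.45 Å for C9-H9 turned out 0.09 Å too short, which counts as a hit. On the other side of the sulfur, the same structure has an H7-C7 distance of 1.55 Å. Between the two departing atoms stands an H7-H9 distance of 1.03 Å; the forecast of 1.02 Å for H7-H9 turned out 0.01 Å too short, which counts as a hit. The free diatomic closes the path with an H7-H9 distance of 0.76 Å at the product end of the path.

The motion across the saddle can be read from its stretching shares. H7-H9 makes up 49% of the stretching of the three forming and breaking bonds in the imaginary mode. H7-C7 makes up 26% of the stretching of the three forming and breaking bonds in the imaginary mode. C9-H9 makes up 25% of the stretching of the three forming and breaking bonds in the imaginary mode.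

How far have the bonds come? Here by bond order is meant the Wiberg bond order in the IAO basis, by charge the IAO charge, at B3LYP-D3(BJ)/def2-SVP. The three bonds at hydrogen stand at an H7-H9 bond order of 0.44 at the transition state, an H7-C7 bond order of 0.44 and a C9-H9 bond order of 0.45. Inside the ring the same structure has a C7-C3 bond order of 1.26, a C2-C9 bond order of 1.24 and a C3-C2 bond order of 1.51. The departing atoms also carry charge at the start: the path opens with H7 with a charge of 0.14 e at the reactant end of the path, and the saddle point has H7 with a charge of 0.01 e at the transition state. On the far side, the path opens with H9 with a charge of 0.14 e at the reactant end of the path, and the saddle point has H9 with a charge of 0.00 e at the transition state. Along the path H7-C7 and C9-H9 change together, and along the path the bonds change in one stage. The three forming and breaking bonds have made 50% of their change in bond order on average at the transition state, with a synchronicity of 0.95 at the transition state. The blind forecast that the transition state would be central holds: the transition state is central.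

The energies remain. The setting, unless another is named: free energy (harmonic, 1 M), ωB97M-V/def2-TZVP//B3LYP-D3(BJ)/def2-SVP, the gas phase, with a barrier measured from the minimum at the reactant end of the path. The step as drawn comes with a reaction energy that comes to 6.3 kcal/mol in free energy (harmonic, 1 M) between the minima at the two ends of the path at ωB97M-V/def2-TZVP//B3LYP-D3(BJ)/def2-SVP in the gas phase. Two continuum treatments of solvent come next. Going from the gas phase to the SMD (solvation model based on density) continuum model of acetonitrile at B3LYP-D3(BJ)/def2-SVP, in electronic energy, moves the barrier, counted from the reactant at its lowest located minimum, by 0.6 kcal/mol: the two values count as about the same. Going from the gas phase to the SMD (solvation model based on density) continuum model of toluene at B3LYP-D3(BJ)/def2-SVP, in electronic energy, moves the barrier, counted from the reactant at its lowest located minimum, by 0.7 kcal/mol: the two values count as about the same. For the climb itself, one set of structures, the saddle point and the minima on both sides as optimised at B3LYP-D3(BJ)/def2-SVP, gives a barrier in free energy (harmonic, 1 M) above the minimum at the reactant end of the path in the gas phase of 55.6 kcal/mol at B3LYP-D3(BJ)/def2-SVP, 54.9 kcal/mol at PBE0-D3(BJ)/def2-TZVP, 61.1 kcal/mol at ωB97X-D/def2-SVP, 60.6 kcal/mol at ωB97X-D/def2-TZVP and 58.9 kcal/mol at ωB97M-V/def2-TZVP. The blind forecast of 44.0 kcal/mol for the barrier in free energy (harmonic, 1 M) above the minimum at the reactant end of the path at ωB97M-V/def2-TZVP//B3LYP-D3(BJ)/def2-SVP in the gas phase turned out 14.9 kcal/mol too low.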